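Bonds to make and break in `O=[C:5]([CH:7]=[N+:8]=[N-:2])[CH2:3]CC1CCCC1>>[N:2]#[N:8].O=[C:5]=[CH:7][CH2:3]CC1CCCC1`: C3-C7 forms, C3-C5 breaks, C7-N8 breaks. So one new bond and two lost ones, plus two bonds that change their order. Note to self: always draw this one out with the labels on.

On the left stands the diazo ketone `[N-:2]=[N+:8]=[CH:7][C:5](=O)[CH2:3]CC1CCCC1`. C5 is the carbonyl carbon, with three neighbours: its oxygen, C3 and C7. C7 is the diazo carbon. It carries one hydrogen and the chain of N8 and N2, with the formal positive charge on N8 and the formal negative charge on N2. C3 is a methylene carbon joined to a second methylene, which bears a cyclopentane ring. The five carbons of that ring play no part in the bond changes, and neither does the second methylene.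

Now trace the atoms. C3 leaves C5 and lands on the adjacent carbon C7, keeping its two hydrogens and its chain. C7 gives up N8, and N8 departs still attached to N2. The N8-N2 bond is drawn double on the left; on the right it is the triple bond of dinitrogen, `[N:2]#[N:8]`. C5-C7, drawn single on the left, rises to a double bond. C5 keeps its oxygen and ends with two neighbours, each joined by a double bond: this is the ketene carbon of `O=[C:5]=[CH:7][CH2:3]CC1CCCC1`. C7 keeps its hydrogen and holds C3 in the place of N8. One molecule goes in and two come out, and all nine carbons stay in the ketene. All of this belongs to the same step, with one saddle point between the two ends.

Each number in a solvent rests on single points at the gas-phase geometries, in electronic energy at B3LYP-D3(BJ)/def2-SVP, and is set against the gas phase; the barrier is counted from the minimum at the reactant end of the path; up to 0.5 kcal/mol counts as about the same.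

The calculation finds a barrier of 43.0 kcal/mol in the gas phase for this step.

For acetonitrile, the conductor-like model lowers the barrier by 0.4 kcal/mol; SMD lowers it by 0.1 kcal/mol: both count as about the same as in the gas phase.

For toluene, the conductor-like model lowers the barrier by 0.2 kcal/mol; SMD raises it by 0.6 kcal/mol: the first counts as about the same as in the gas phase.

Between the two solvents in the conductor-like model the barrier differs by 0.2 kcal/mol, which counts as about the same.

The charges are IAO charges.

The labelled atoms are the methylene carbon C3, the carbonyl carbon C5, the diazo carbon C7 and the two nitrogens N8 and N2, and at them C3-C7 forms, C3-C5 and C7-N8 break, C5-C7 rises to a double bond and N8-N2 becomes a triple bond.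

Signs aside, the labelled atoms bear 0.37 e less charge at the transition state than at the reactant end of the path.

In every 100 steps computed alike whose labelled atoms bear over 0.10 e less charge, signs aside, at the transition state, acetonitrile in the conductor-like model lowers the barrier in 31, raises it in 34 and leaves it about the same in 35: this step belongs to the 35 with about the same barrier; in SMD acetonitrile leaves this step's barrier about the same. On the same geometries the more reliable ωB97M-V/def2-TZVP gives this step a gas-phase barrier of 34.1 kcal/mol.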